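Notes to self on one step, as drawn: `N#CC[C:1](CC#N)=[S+:5][O-:4].FC(F)(F)C[C:2]#[CH:7]>>N#CC[C:1]1(CC#N)[S:5][O:4][CH:7]=[C:2]1CC(F)(F)F`.

On seeing the structures, the forecaster reasoned that the two cyanomethyl groups on C1 would make the three-atom unit poor in electrons and that the fluorinated group on C2 would do the same to the alkyne. As drawn, from left to right, this step is a 1,3-dipolar cycloaddition of a sulfine (a thiocarbonyl oxide) to an alkyne. Partner A is `N#CC[C:1](CC#N)=[S+:5][O-:4]`, which bears C1, O4 and S5, and partner B is `[CH:7]#[C:2]CC(F)(F)F`, which bears C2 and C7.

Reading the drawing: C1 carries two cyanomethyl groups and a double bond to S5. S5 bears a formal positive charge and is joined to O4, which bears a formal negative charge. C2 and C7 are the two carbons of the triple bond. C2 carries a methylene group capped by the trifluoromethyl group, and C7 carries the terminal hydrogen. Two bonds form, C1-C2 and O4-C7, and a five-membered ring closes through C1, S5, O4, C7 and C2. In the product C1-S5 drops to a single bond and C2-C7 is drawn as a double bond.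

The forecaster reasoned that partner A and partner B would lack a strong donor-acceptor match. It argued that the transition state should therefore get no strong electronic stabilization. It reasoned as well that organizing the two partners would cost entropy and that losing the carbon-sulfur double bond would push the barrier up further. The forecaster concluded that these costs should fix its barrier estimate.

For the geometry, the forecaster reasoned that C1-C2 would join the two substituted atoms and would stay the longer forming bond at the transition state. It expected O4-C7 to be the shorter one, with O4 reaching the terminal carbon C7. The forecaster judged that neither forming bond would be close to its final length and that the alkyne would be only partly bent. It concluded that the transition state would be central, roughly midway between reactants and product.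

Now the calculation. The level is PBE0-D3(BJ)/def2-TZVP//B3LYP-D3(BJ)/def2-SVP in the gas phase and the energies are given in free energy (low modes after Grimme, 1 M), unless something else is named; a barrier is counted from the complex of the two partners. The transition state carries a single imaginary frequency of 425i cm-1. Along the path the bonds change in one stage. The step faces a barrier in free energy (low modes after Grimme, 1 M) above the complex of the two partners at PBE0-D3(BJ)/def2-TZVP//B3LYP-D3(BJ)/def2-SVP in the gas phase that comes to 27.7 kcal/mol. The blind forecast of 28.0 kcal/mol for the barrier in free energy (low modes after Grimme, 1 M) above the complex of the two partners at PBE0-D3(BJ)/def2-TZVP//B3LYP-D3(BJ)/def2-SVP in the gas phase came out 0.3 kcal/mol too high, which counts as a hit. Across the whole step the calculation finds a reaction energy in free energy (low modes after Grimme, 1 M) between the minima at the two ends of the path at PBE0-D3(BJ)/def2-TZVP//B3LYP-D3(BJ)/def2-SVP in the gas phase that comes to -42.8 kcal/mol.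

On to the structure itself. The optimised transition state has C1-C2 measuring 2.33 Å at the transition state. The forecast of 2.35 Å for C1-C2 came out 0.02 Å too long, which counts as a hit. The carbon-oxygen contact comes next, with O4-C7 measuring 2.10 Å. The forecast of 2.05 Å for O4-C7 came out 0.05 Å too short, which counts as a hit. For scale, the product has C1-C2 measuring 1.52 Å at the product end of the path and O4-C7 measuring 1.35 Å. The motion across the barrier divides like this: of the stretching of the two forming bonds in the imaginary mode, C1-C2 makes up 47%.

Next the electrons. The bond orders are of Wiberg's kind, in the IAO basis and the charges are IAO charges, at B3LYP-D3(BJ)/def2-SVP. The bond order of C1-C2 at the transition state, 0.31, and that of O4-C7, 0.32, are about the same. Of the bonds present from the start, the transition state has a bond order of 1.32 for C1-S5 at the transition state, a bond order of 2.47 for C2-C7 and a bond order of 1.16 for S5-O4. Charge moves between the molecules as well: partner A has taken up 0.04 e of charge at the transition state, and partner B has given up 0.04 e of charge at the transition state. On the oxygen terminus the path opens with O4 with a charge of -0.77 e at the reactant end of the path and arrives at O4 with a charge of -0.67 e at the transition state. On the terminal alkyne carbon it opens with C7 with a charge of -0.23 e at the reactant end of the path and arrives at C7 with a charge of -0.11 e at the transition state.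

Last question: how far have the forming bonds come? C1-C2 has made 31% of its change in bond order, and O4-C7 has made 29% of its change in bond order. At the transition state, C1-C2 and O4-C7 are about equally far along, and the step has a synchronicity of 0.96 at the transition state. The two forming bonds have made 30% of their change in bond order on average at the transition state. The blind forecast that the transition state would be central does not hold: this is an early transition state.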